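Note to self, read the drawing first: `CC(C)(C)[c:9]1[n:5][n:3][cH:7][n:4][n:2]1.C[C:1]#[CH:6]>>CC(C)(C)[C@:9]12[N:5]=[N:3][C@H:7]([N:4]=[N:2]1)[C:1](C)=[CH:6]2`. C9 carries the tert-butyl group and C7 carries a hydrogen. These two carbons stand opposite each other in the azine. On propyne, C1 carries the methyl group and C6 a hydrogen. Two bonds form, C9-C6 and C7-C1, so the tert-butyl carbon meets the hydrogen end of the alkyne and the ring carbon with the hydrogen meets the methyl end. The two ring carbons end up bridged, and the product is bicyclic. C6-C1 is triple on the left and double on the right. N2-N4 and N5-N3 gain double-bond character, while C9-N2, C9-N5, N4-C7 and N3-C7 drop to single bonds.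

As drawn, from left to right, this step is a Diels-Alder reaction of an azine with an alkyne.

What number do I mean by the barrier of this step? And how far does that number move with the kind of energy, the level and the medium?

Convention for these notes: unless something else is named, an energy here is an electronic energy at ωB97M-V/def2-TZVP on geometries from B3LYP-D3(BJ)/def2-SVP in the gas phase and a barrier is counted from the separated molecules. Starting there, the step has a barrier of 17.9 kcal/mol at ωB97M-V/def2-TZVP//B3LYP-D3(BJ)/def2-SVP in the gas phase, in electronic energy, above the separated molecules.

Now the kinds of energy, one at a time. With zero-point energy included, the step has a barrier of 19.0 kcal/mol at ωB97M-V/def2-TZVP//B3LYP-D3(BJ)/def2-SVP in the gas phase, in electronic energy with zero-point energy, above the separated molecules. Enthalpy is next, with a barrier of 18.2 kcal/mol at ωB97M-V/def2-TZVP//B3LYP-D3(BJ)/def2-SVP in the gas phase, in enthalpy, above the separated molecules.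

The free energy of activation is the gap in Gibbs free energy between the saddle point and the starting molecules, the quantity that enters the exponent of a rate expression.

The harmonic treatment comes with a barrier of 31.5 kcal/mol at ωB97M-V/def2-TZVP//B3LYP-D3(BJ)/def2-SVP in the gas phase, in free energy (harmonic, 1 atm), above the separated molecules. Handling the low modes differently gives a barrier of 31.4 kcal/mol at ωB97M-V/def2-TZVP//B3LYP-D3(BJ)/def2-SVP in the gas phase, in free energy (low modes after Grimme, 1 atm), above the separated molecules. Back with the harmonic treatment, the other standard state gives a barrier of 29.6 kcal/mol at ωB97M-V/def2-TZVP//B3LYP-D3(BJ)/def2-SVP in the gas phase, in free energy (harmonic, 1 M), above the separated molecules. Both changes at once give a barrier of 29.5 kcal/mol at ωB97M-V/def2-TZVP//B3LYP-D3(BJ)/def2-SVP in the gas phase, in free energy (low modes after Grimme, 1 M), above the separated molecules.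

Next, keep the geometries and swap the method: one set of structures, the saddle point and the minima on both sides as optimised at B3LYP-D3(BJ)/def2-SVP, gives a barrier in electronic energy above the separated molecules in the gas phase of 14.1 kcal/mol at B3LYP-D3(BJ)/def2-SVP, 14.5 kcal/mol at M06-2X/6-31G(d), 11.1 kcal/mol at PBE0-D3(BJ)/def2-SVP, 18.7 kcal/mol at ωB97X-D/6-311+G(d,p) and 17.9 kcal/mol at ωB97M-V/def2-TZVP. Each shift needs its own line, measured against the method that made the geometries. First, going from B3LYP-D3(BJ)/def2-SVP to M06-2X/6-31G(d)//B3LYP-D3(BJ)/def2-SVP, in electronic energy in the gas phase, moves the barrier, counted from the separated molecules, by 0.4 kcal/mol: the two values count as about the same. Second, going from B3LYP-D3(BJ)/def2-SVP to PBE0-D3(BJ)/def2-SVP//B3LYP-D3(BJ)/def2-SVP, in electronic energy in the gas phase, lowers the barrier, counted from the separated molecules, by 3.0 kcal/mol. Third, going from B3LYP-D3(BJ)/def2-SVP to ωB97X-D/6-311+G(d,p)//B3LYP-D3(BJ)/def2-SVP, in electronic energy in the gas phase, raises the barrier, counted from the separated molecules, by 4.6 kcal/mol.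

Solvent goes last, with two continuum models for each of two solvents. Acetonitrile comes up first. Going from the gas phase to a conductor-like polarizable continuum model of acetonitrile at B3LYP-D3(BJ)/def2-SVP, in electronic energy, moves the barrier, counted from the separated molecules, by 0.2 kcal/mol: the two values count as about the same. Going from the gas phase to the SMD (solvation model based on density) continuum model of acetonitrile at B3LYP-D3(BJ)/def2-SVP, in electronic energy, raises the barrier, counted from the separated molecules, by 2.0 kcal/mol. Toluene gets the same pair of models. Going from the gas phase to a conductor-like polarizable continuum model of toluene at B3LYP-D3(BJ)/def2-SVP, in electronic energy, moves the barrier, counted from the separated molecules, by 0.3 kcal/mol: the two values count as about the same. Going from the gas phase to the SMD (solvation model based on density) continuum model of toluene at B3LYP-D3(BJ)/def2-SVP, in electronic energy, raises the barrier, counted from the separated molecules, by 2.9 kcal/mol.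

Where does the step lead? The path ends with a reaction energy of -32.5 kcal/mol at B3LYP-D3(BJ)/def2-SVP in the gas phase, in electronic energy, between the minima at the two ends of the path. It also shows a reaction energy of -34.0 kcal/mol at ωB97M-V/def2-TZVP//B3LYP-D3(BJ)/def2-SVP in the gas phase, in electronic energy, between the minima at the two ends of the path.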